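`C[N:7]([CH2:8][CH:9]=[CH2:2])[C:3](C(F)F)=[CH2:4]`

The forecaster thought at once of a sigmatropic shift within a chain of six atoms, N7, C8, C9, C2, C4 and C3. The drawn structures set the frame. In the reactant `C[N:7]([CH2:8][CH:9]=[CH2:2])[C:3](C(F)F)=[CH2:4]`, N7 carries a methyl group, the allyl chain that begins at C8, and the alkene carbon C3, which also bears the difluoromethyl group. In the product `C/[N:7]=[C:3](\C(F)F)[CH2:4][CH2:2][CH:9]=[CH2:8]`, the allyl chain is attached through C2 to C4. C4-C2 forms and N7-C8 breaks. C3-N7 rises to a double bond and C4-C3 drops to a single bond. In the allyl part, C8-C9 rises to a double bond and C9-C2 drops to a single bond.

The forecaster reasoned that the lone pair on nitrogen would begin to build the new double bond to C3 as the allyl carbon departs. It thought that the difluoromethyl group would weaken this push and should add somewhat to the barrier. The forecaster assumed that turning the enamine into the imine would release a good deal of energy, so the saddle point was expected on the reactant side. From this position the forecaster inferred that the forming carbon-carbon bond should still be long and that the breaking carbon-nitrogen bond should be stretched only in part. The boat arrangement was expected to cost extra energy against a chair, and the forecaster reasoned that it should also push the forming bond outward.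

The geometry comes before the energy. At the saddle point the reacting atoms form a ring of six atoms in a boat shape, and the vibrational analysis returns a single imaginary frequency of 514i cm-1. The new carbon-carbon contact appears in the optimised structure as a C4-C2 distance of 2.21 Å at the transition state, against a C4-C2 distance of 1.54 Å at the product end of the path. The blind forecast of 2.25 Å for C4-C2 at the transition state was 0.04 Å too long, which counts as a hit. The bond from nitrogen to the allyl chain starts with an N7-C8 distance of 1.46 Å at the reactant end of the path and reaches an N7-C8 distance of 1.99 Å at the transition state. On this second length, the forecast of 1.95 Å for N7-C8 was 0.04 Å too short, which counts as a hit.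

How far have the bonds come at this point? A convention is needed for that: the bond orders are of Wiberg's kind, in the IAO basis and the charges are IAO charges, at B3LYP-D3(BJ)/def2-SVP. By this count, C4-C2 has covered 39% of the way to its product bond order at the transition state, and N7-C8 has covered 53% of the way to its product bond order. The four bonds of the ring that only change their order can be read beside them. On the nitrogen side the calculation finds a C3-N7 bond order of 1.44 and a C4-C3 bond order of 1.43. The allyl part shows a C8-C9 bond order of 1.41 and a C9-C2 bond order of 1.48. Over the pair of bonds made and broken, the two forming and breaking bonds have made 46% of their change in bond order on average. As to where the saddle point lies along the path, the blind forecast that the transition state would be early does not hold: the saddle point is central.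

The energies remain. For these, energies are given in free energy (harmonic, 1 atm) at ωB97X-D/def2-SVP//B3LYP-D3(BJ)/def2-SVP in the gas phase, unless something else is named, and a barrier is counted from the reactant at its lowest located minimum. The balance of the two sides is a reaction energy in free energy (harmonic, 1 atm) between the separate, relaxed molecules of the two sides at ωB97X-D/def2-SVP//B3LYP-D3(BJ)/def2-SVP in the gas phase that comes to -4.9 kcal/mol. The climb to the boat saddle point comes out as a barrier of 44.7 kcal/mol in free energy (harmonic, 1 atm) above the reactant at its lowest located minimum at ωB97X-D/def2-SVP//B3LYP-D3(BJ)/def2-SVP in the gas phase. Regarding this height, the blind forecast of 31.0 kcal/mol for the barrier in free energy (harmonic, 1 atm) above the reactant at its lowest located minimum at ωB97X-D/def2-SVP//B3LYP-D3(BJ)/def2-SVP in the gas phase was 13.7 kcal/mol too low.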